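`C=C1C[CH-:3][N+:7]2=[N:6][C@:2]12C`

The bonds change in a ring of three atoms at the saddle point: C2, N6 and N7. The reactant `C=C1C[CH-:3][N+:7]2=[N:6][C@:2]12C` is drawn with these three atoms joined to one another, C2 carrying a methyl group and N7 carrying a formal positive charge. Next to N7 stands C3, drawn with a formal negative charge.

What has to happen on the way to `C=C1C[CH:3]=[N:7][N:6]=[C:2]1C`? C2-N7 breaks. C3-N7 rises to a double bond, and C2-N6 rises to a double bond as well, while N6-N7 drops to a single bond. The two formal charges are gone in the product, and a chain runs from C3 through N7 and N6 to C2 within the six-membered ring that remains.

From where are the energies of this step counted, and on which structures? The convention comes in one sentence: barriers are counted from the minimum at the reactant end of the path; unless something else is named they are given in electronic energy, in the gas phase, at B3LYP-D3(BJ)/def2-SVP. The saddle point and the minima on both sides were optimised there, and every other level is a single point on those structures.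

How high is the barrier for opening C2-N7 when the level changes, going through the functionals one by one? The calculation gives the answer in one line: with the saddle point and the minima on both sides kept as optimised at B3LYP-D3(BJ)/def2-SVP, the barrier in electronic energy above the minimum at the reactant end of the path in the gas phase comes to 2.5 kcal/mol at B3LYP/def2-SVP, 2.6 kcal/mol at M06-2X/def2-TZVP, 1.8 kcal/mol at ωB97M-V/def2-TZVP and 2.5 kcal/mol at B3LYP-D3(BJ)/def2-SVP.

What does the dispersion term contribute to that number? According to the calculation, at B3LYP-D3(BJ)/def2-SVP, in electronic energy, the D3(BJ) dispersion term moves the barrier, counted from the minimum at the reactant end of the path, by 0.0 kcal/mol, which counts as about the same.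

How much energy separates the two ends of the path? At the level of the optimisation the calculation gives a reaction energy of -69.9 kcal/mol in electronic energy between the minima at the two ends of the path at B3LYP-D3(BJ)/def2-SVP in the gas phase. With the dispersion term left out it gives a reaction energy of -69.5 kcal/mol in electronic energy between the minima at the two ends of the path at B3LYP/def2-SVP//B3LYP-D3(BJ)/def2-SVP in the gas phase. The next functional yields a reaction energy of -69.6 kcal/mol in electronic energy between the minima at the two ends of the path at M06-2X/def2-TZVP//B3LYP-D3(BJ)/def2-SVP in the gas phase. The remaining one yields a reaction energy of -71.1 kcal/mol in electronic energy between the minima at the two ends of the path at ωB97M-V/def2-TZVP//B3LYP-D3(BJ)/def2-SVP in the gas phase.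

How do the barriers stand against the level of the optimisation? For one of the two functionals with the other basis set, going from B3LYP-D3(BJ)/def2-SVP to M06-2X/def2-TZVP//B3LYP-D3(BJ)/def2-SVP, in electronic energy in the gas phase, moves the barrier, counted from the minimum at the reactant end of the path, by 0.1 kcal/mol, which counts as about the same. For the other, going from B3LYP-D3(BJ)/def2-SVP to ωB97M-V/def2-TZVP//B3LYP-D3(BJ)/def2-SVP, in electronic energy in the gas phase, moves the barrier, counted from the minimum at the reactant end of the path, by 0.7 kcal/mol, which counts as about the same.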